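Student: Which bonds change when this nitrile oxide meets this aldehyde, and what barrier does the step have?

Tutor: Start with the drawing: `CC(=O)[C:5]#[N+:4][O-:1].C[C@H](Br)[CH:7]=[O:3]>>CC(=O)[C:5]1=[N:4][O:1][C@H:7]([C@H](C)Br)[O:3]1`. In `CC(=O)[C:5]#[N+:4][O-:1]`, an acetyl group sits directly on C5, the carbon end of the C5-N4 triple bond; N4 carries the positive charge and O1 the negative one. In `C[C@H](Br)[CH:7]=[O:3]`, C7 is the aldehyde carbon: it bears one hydrogen, the double bond to O3, and a neighbouring stereocentre that carries a bromine atom and a methyl group. As drawn, from left to right, this step is a 1,3-dipolar cycloaddition of a nitrile oxide to a carbonyl group. Two bonds form, C5-O3 and O1-C7. C5-N4 drops to a double bond, and O3-C7 drops to a single bond. The product `CC(=O)[C:5]1=[N:4][O:1][C@H:7]([C@H](C)Br)[O:3]1` has a new five-membered ring of C5, N4, O1, C7 and O3, with no formal charge left on N4 or O1. C5 now bears the acetyl group, O3 and the double bond to N4; C7 bears O1, O3, its hydrogen and the bromine-carrying carbon, and is drawn as a new stereocentre. Both barriers are electronic energies in the gas phase, counted from the separated molecules, on geometries from B3LYP-D3(BJ)/def2-SVP. This step's barrier reads 12.9 kcal/mol at M06-2X/def2-TZVP and 9.7 kcal/mol at ωB97M-V/def2-TZVP, a move by -3.2 kcal/mol. Eight of ten of the 69 steps of its class computed alike show a move between -3.7 kcal/mol and -2.6 kcal/mol, with a median of -3.2 kcal/mol: this step lies inside that span. The barrier at ωB97M-V/def2-TZVP of a next step computed alike is estimated by its barrier at M06-2X/def2-TZVP with the class's median added, give or take 0.6 kcal/mol: it held in eight of ten or more of these steps. This step's own barriers, 12.9 kcal/mol at M06-2X/def2-TZVP and 9.7 kcal/mol at ωB97M-V/def2-TZVP, differ by 3.2 kcal/mol; once the median is added the distance is 0.0 kcal/mol (the sum: 9.7 kcal/mol): within the allowance. This step is itself among the 69 steps counted.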